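What barrier, what lengths of the forming bonds and what kind of transition state belong to the step `CC[C:6]#[N+:1][CH2-:5].FC(F)(F)[C:2]1=[CH:7]CCC1>>CC[C:6]1=[N:1][CH2:5][C@@:2]2(C(F)(F)F)CCC[C@@H:7]12`? The forecaster could see the structures and the bonds that change, but it could see no number of the calculation. As drawn, from left to right, this step is a 1,3-dipolar cycloaddition of a nitrile ylide to an alkene. Partner A is `[CH2-:5][N+:1]#[C:6]CC`, which bears N1, C5 and C6, and partner B is `FC(F)(F)[C:2]1=[CH:7]CCC1`, which bears C2 and C7.

In partner A the methylene end C5 is bonded to N1, and N1 is bonded to C6, which carries the ethyl group. N1 bears a formal positive charge and C5 a formal negative charge. Partner B is a five-membered ring. Three methylene groups complete that ring, and the remaining two ring atoms, C2 and C7, are joined by the double bond. C2 carries the trifluoromethyl group and C7 carries one hydrogen. Two bonds form, C6-C7 and C5-C2. The product is drawn with a new five-membered ring that holds a carbon-nitrogen double bond and shares an edge with the old ring. In that drawing C2 has four carbon neighbours.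

The forecaster reasoned that partner A would be a strongly nucleophilic dipole, with its filled frontier orbital largest at C5, a placement that is probably mistaken, since in a simple nitrile ylide that orbital is usually largest at the nitrile carbon, C6. It thought that the trifluoromethyl group would make the alkene electron-poor and C7 its natural electrophilic site. To the forecaster, the drawn pairing of C5 with C2 would run against that electronic preference. It reasoned that the new quaternary centre and the trisubstituted ring alkene would add to the difficulty. The forecaster expected a barrier raised by these features, and it expected the reactive ylide and the strong exothermicity to keep that barrier within bounds. The forecaster reasoned that so exothermic a closure should pass through an early transition state with long forming bonds. It expected C5-C2 to be the longer contact as the pair it took to be mismatched, and it expected C6-C7 to be the shorter one. The whole geometry should stay close to the separated partners.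

Now to the calculation. Unless something else is named, an energy here is an electronic energy at ωB97M-V/def2-TZVP on geometries from B3LYP-D3(BJ)/def2-SVP in the gas phase and a barrier is counted from the complex of the two partners. How high is the climb? For this step the calculation finds a barrier that comes to 8.2 kcal/mol above the complex of the two partners, in electronic energy at ωB97M-V/def2-TZVP//B3LYP-D3(BJ)/def2-SVP in the gas phase. The blind forecast of 13.0 kcal/mol for the barrier in electronic energy above the complex of the two partners at ωB97M-V/def2-TZVP//B3LYP-D3(BJ)/def2-SVP in the gas phase proved 4.8 kcal/mol too high. Beside this climb stands a reaction energy of -76.4 kcal/mol between the minima at the two ends of the path, in electronic energy at ωB97M-V/def2-TZVP//B3LYP-D3(BJ)/def2-SVP in the gas phase.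

What does each partner pay to reach the saddle point? The answer comes from the separate distorted fragments: the electronic distortion energy of partner A at B3LYP-D3(BJ)/def2-SVP in the gas phase, 7.9 kcal/mol, is larger than that of partner B, 5.2 kcal/mol. The two distorted partners then meet with an electronic interaction energy of -14.2 kcal/mol between the two distorted partners at the transition state at B3LYP-D3(BJ)/def2-SVP in the gas phase.

How long are the forming bonds at the saddle point? The optimised structure has a C6-C7 distance of 2.40 Å at the transition state, and the forecast of 2.20 Å for C6-C7 proved 0.20 Å too short. The other forming bond shows a C5-C2 distance of 2.63 Å, and the forecast of 2.45 Å for C5-C2 proved 0.18 Å too short. The product carries a C6-C7 distance of 1.52 Å at the product end of the path and a C5-C2 distance of 1.56 Å.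

How far have the bonds come? By bond order is meant the Wiberg bond order in the IAO basis, by charge the IAO charge, at B3LYP-D3(BJ)/def2-SVP. The two new contacts carry a bond order of 0.23 for C6-C7 at the transition state and a bond order of 0.17 for C5-C2. The same structure has a bond order of 1.61 for C7-C2 and a bond order of 1.48 for C5-N1.

Which way does charge move? Between the two fragments, partner A has given up 0.15 e of charge at the transition state, and partner B has taken up 0.15 e of charge at the transition state. For the separated partners, the gap from the HOMO of partner B to the LUMO of partner A at B3LYP-D3(BJ)/def2-SVP, 7.2 eV, is larger than the gap from the HOMO of partner A to the LUMO of partner B at B3LYP-D3(BJ)/def2-SVP, 4.9 eV.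

What remains is the look of the path and of its saddle point. Along the path the bonds change in one stage, and along the path C6-C7 and C5-C2 change together. C6-C7 stands at 23% of its change in bond order at the transition state, and C5-C2 stands at 18% of its change in bond order. The two forming bonds have made 21% of their change in bond order on average, with a synchronicity of 0.88 at the transition state. The blind forecast that the transition state would be early holds: this is an early transition state.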